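Two new bonds have to be made in `Fc1ccccc1[C:2]#[N+:9][O-:1].C[C:4](F)=[CH2:7]>>C[C@@:4]1(F)[C:2](c2ccccc2F)=[N:9][O:1][CH2:7]1`: C2-C4 and O1-C7. Nothing has to be cut outright. On the left stands the nitrile oxide `[O-:1][N+:9]#[C:2]c1ccccc1F`, a three-atom chain of C2, N9 and O1, with a triple bond between C2 and N9, a formal plus on N9 and a formal minus on O1. An ortho-fluorophenyl ring hangs on C2. Its partner `[CH2:7]=[C:4](C)F` is a small alkene: C4 carries a fluorine and a methyl group, and C7 is the bare methylene end. The product as drawn tells you which way round the two partners meet: the carbon end of the chain, C2, lands on the fluorine-bearing C4, and the oxygen end, O1, lands on the methylene C7. The triple bond C2-N9 drops to a double bond, and the double bond C4-C7 drops to a single bond. The link between N9 and O1 is drawn single on both sides of the arrow. What comes out, `C[C@:4]1(F)[CH2:7][O:1][N:9]=[C:2]1c1ccccc1F`, is a neutral five-membered ring made of C2, N9, O1, C7 and C4, and both formal charges are gone. C2 keeps its fluorophenyl ring, and C4 is now a stereocentre with four different groups on it: fluorine, methyl, C2 and C7. At the saddle point the reacting atoms form a ring of five atoms. For anyone planning this ring closure, the next question is how high the climb to that saddle point is.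

No structure was relaxed in a solvent: each number there rests on single points at the gas-phase geometries and is set against the gas phase; energies are electronic, at B3LYP-D3(BJ)/def2-SVP, the barrier counted from the complex of the two partners; 0.5 kcal/mol or less counts as about the same. For joining C2 to C4 and O1 to C7, the calculation gives a barrier of 21.6 kcal/mol in the gas phase. For acetonitrile, the conductor-like model lowers the barrier by 0.1 kcal/mol; SMD leaves it unchanged to the tenth of a kcal/mol: both count as about the same as in the gas phase. For toluene, the conductor-like model leaves the barrier unchanged to the tenth of a kcal/mol; SMD raises it by 0.3 kcal/mol: both count as about the same as in the gas phase. Acetonitrile and toluene leave the barrier about where the other does, 0.1 kcal/mol apart, both in the conductor-like model. In the drawn product the fluorine on the aryl ring and the fluorine on C4 are both still in place. By charge is meant the IAO charge. The labelled atoms are O1, C2 and N9 of the nitrile oxide and C4 and C7 of the alkene, and at them C2-C4 and O1-C7 form, C2-N9 drops to a double bond and C4-C7 drops to a single bond. Signs aside, the labelled atoms bear 0.28 e less charge at the transition state than at the reactant end of the path. Of every 100 steps computed alike whose labelled atoms bear over 0.10 e less charge, signs aside, at the transition state, acetonitrile in the conductor-like model lowers the barrier in 31, leaves it about the same in 36 and raises it in 33: this step is one of the 36 with about the same barrier; in SMD acetonitrile leaves this step's barrier about the same.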